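What happens to the ring in `COCC[CH2:3][c:1]1[n:2][o:6][c:5](=O)[o:9]1>>COCC[CH2:3][N:2]=[C:1]=[O:9].O=[C:5]=[O:6]`, and how high is the barrier?

The forecaster reasoned from the structures alone that the whole ring should fall apart in a single event, with the chain carbon C3 sliding from C1 onto N2. Before we follow that thought, let us read the drawing slowly together. The ring has five atoms: C1, N2, O6, C5 and O9. C1 carries the chain through C3, and the chain ends in a methoxy group. C5 carries a carbonyl oxygen outside the ring. On the right of the arrow, C3 stands on N2, C1 has kept O9, and C5 has left with O6 as carbon dioxide. So C3-N2 forms, while C3-C1, N2-O6 and C5-O9 break. C1-O9 rises to a double bond, and so does O6-C5.

The step drawn here, read from left to right, is a loss of carbon dioxide from a dioxazolone to an isocyanate (the Lossen type).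

Now back to the forecaster's thinking. The forecaster reasoned that the weak bond N2-O6 should act as the trigger. It argued that the migration and the cleavage of that bond could be coupled in one transition state. The forecaster thought that the release of carbon dioxide would make the step strongly favourable overall. It also reasoned that a real climb should remain, since N2 would have to begin accepting C3 while still bonded to oxygen. The forecaster expected little stabilisation of positive character at the primary carbon C3, so the barrier should be neither unusually low nor unusually high. For the transition state, the forecaster pictured C3 bridging C1 and N2. The old bond would be considerably stretched, and the new one would be only partly made. The forecaster judged that the bond-breaking would be substantially advanced while the new bond would still be long, and that the strongly favourable step should give a central transition state.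

With that reasoning laid out, we can turn to the calculation. The level is ωB97M-V/def2-TZVP//B3LYP-D3(BJ)/def2-SVP in the gas phase, the energies are given in free energy (low modes after Grimme, 1 M) and a barrier is counted from the minimum at the reactant end of the path, unless something else is named.

Take the energy of the whole step before the climb. The calculation gives a reaction energy of -43.4 kcal/mol at ωB97M-V/def2-TZVP//B3LYP-D3(BJ)/def2-SVP in the gas phase, in free energy (low modes after Grimme, 1 M), between the minima at the two ends of the path. The climb itself comes out as a barrier of 37.9 kcal/mol at ωB97M-V/def2-TZVP//B3LYP-D3(BJ)/def2-SVP in the gas phase, in free energy (low modes after Grimme, 1 M), above the minimum at the reactant end of the path. The blind forecast of 33.0 kcal/mol for the barrier in free energy (low modes after Grimme, 1 M) above the minimum at the reactant end of the path at ωB97M-V/def2-TZVP//B3LYP-D3(BJ)/def2-SVP in the gas phase turned out 4.9 kcal/mol too low.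

Now look at the atoms at the top of that climb, one bond at a time. The forming bond appears with C3-N2 measuring 1.44 Å at the product end of the path and C3-N2 measuring 2.21 Å at the transition state. The forecast of 2.15 Å for C3-N2 turned out 0.06 Å too short, which counts as a hit.

Then comes the bond that ties the chain to the ring, with C3-C1 measuring 1.48 Å at the reactant end of the path and C3-C1 measuring 1.57 Å at the transition state. The forecast of 1.85 Å for C3-C1 turned out 0.28 Å too long.

Around the ring, the optimised structures have N2-O6 measuring 1.41 Å at the reactant end of the path and N2-O6 measuring 1.94 Å at the transition state. The remaining ring bond that breaks appears with C5-O9 measuring 1.38 Å at the reactant end of the path and C5-O9 measuring 2.18 Å at the transition state.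

Lengths are one measure, and bond orders and charges are another. The bond orders are of Wiberg's kind, in the IAO basis and the charges are IAO charges, at B3LYP-D3(BJ)/def2-SVP. The two bonds that become double bonds carry a bond order of 1.51 for C1-O9 at the transition state and a bond order of 1.69 for O6-C5. On the oxygen that stays with the isocyanate, we find O9 with a charge of -0.30 e at the reactant end of the path and O9 with a charge of -0.48 e at the transition state. The bond order of C3-C1 at the transition state, 0.82, is larger than that of N2-O6, 0.34.

Now we can ask how far each bond has travelled. N2-O6 has covered 66% of the way to its product bond order at the transition state, and C5-O9 has covered 83% of the way to its product bond order. For the two bonds at the migrating carbon, C3-N2 has covered 14% of the way to its product bond order, and C3-C1 has covered 20% of the way to its product bond order. Along the path C3-C1 lags behind C5-O9, and along the path N2-O6 changes before C3-N2. Along the path the bonds change in one stage. The four forming and breaking bonds have made 46% of their change in bond order on average at the transition state. On the place of the saddle point along the path, the blind forecast that the transition state would be central holds: the transition state is central.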